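In the reaction `C=C/[CH:9]=[N+:8](/C)[O-:5].COC[C:6]#[N:1]>>C=C[C@@H:9]1[N:8](C)[O:5][C:6](COC)=[N:1]1`, the nitrone carries a vinyl group and a hydrogen on C9 and a methyl group on N8, and the nitrile partner carries a methoxymethyl group on C6. The step drawn here, read from left to right, is a 1,3-dipolar cycloaddition of a nitrone to a cyano group. The nitrone presents a chain of three atoms, C9, N8 and O5, with a double bond between C9 and N8, a positive formal charge on N8 and a negative formal charge on O5. The nitrile partner ends in the triple bond N1-C6, and N1 is its terminal atom. Two bonds form: C9-N1 joins the carbon end of the nitrone to the cyano nitrogen, and O5-C6 joins the oxygen end to the cyano carbon. C9-N8 drops to a single bond, and N1-C6 drops to a double bond. The product is a five-membered ring of C9, N8, O5, C6 and N1 that bears no formal charges. In it, C9 is a stereocentre, with hydrogen, the vinyl group, N8 and N1 as its four substituents, and it is drawn in one configuration. The barriers told here are electronic energies, all at B3LYP-D3(BJ)/def2-SVP; the structures are the gas-phase ones throughout, and a solvent model is laid on them in single-point calculations; barriers are heights above the separated molecules. This step's barrier is 11.3 kcal/mol in the gas phase and 13.6 kcal/mol in a conductor-like polarizable continuum model of toluene, and the shift is +2.3 kcal/mol. Looking at all 56 counted steps of this class, the barrier shifts by a median of +2.2 kcal/mol, in eight of ten steps by +0.9 kcal/mol to +3.3 kcal/mol; this step, itself counted, lies within that span. With a further step of the class in view, the estimate of the barrier in the conductor-like model of toluene is the value in the gas phase plus 2.2 kcal/mol, the margin being 1.3 kcal/mol (so far does the span reach from its median); the margin speaks of the shift alone and leaves open whether the continuum model is right; with 1.3 kcal/mol of margin on 2.2 kcal/mol, eight cases of ten share the sign of the shift, while its size runs from +0.9 kcal/mol to +3.3 kcal/mol. Taking this step as the case, 11.3 kcal/mol plus 2.2 kcal/mol is 13.5 kcal/mol; computed in the conductor-like model of toluene, the barrier is 13.6 kcal/mol, and that leaves 0.1 kcal/mol, inside the margin; the barrier in the gas phase, left as it is, lies 2.3 kcal/mol from the value computed in the conductor-like model of toluene.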